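Start with the groups on the reacting atoms. In `Clc1cccc(/[CH:4]=[S+:1]/[O-:6])c1`, C4 carries one hydrogen and an aromatic ring with a chlorine at a meta position, and C4 is double-bonded to S1. S1 is drawn with a positive charge and holds O6, which is drawn with a negative charge. That gives a chain of three atoms, C4, S1 and O6, with C4 and O6 at its ends. The second molecule, `C[C:5]#[C:8]C=O`, is built around a triple bond between C5 and C8. C5 carries a methyl group. C8 carries an aldehyde group, so the carbonyl sits right next to the triple bond. The aromatic ring, its chlorine, the methyl group and the aldehyde group all come through the drawing unchanged.

The product is `C[C:5]1=[C:8](C=O)[O:6][S:1][C@H:4]1c1cccc(Cl)c1`. To get there, the three-atom chain adds across the triple bond: the new bonds C4-C5 and O6-C8 form, the C4-S1 double bond drops to a single bond, and the C5-C8 triple bond drops to a double bond. Two bonds form, and no drawn bond comes apart. O6 and S1 stay joined, and the drawn charges on them are gone.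

Walking round the product gives a ring of five atoms: C4, C5, C8, O6, S1 and back to C4. Oxygen and sulfur are neighbours in this ring. The methyl group stays on C5 and the aldehyde group on C8, at the two ends of the ring double bond. C4 is now a ring carbon between S1 and C5, still bearing its hydrogen and the chlorinated aromatic ring, and the product is drawn with one defined configuration there.

A card of this reaction's class is counted over 39 reactions that we have computed ourselves, each with a path that joins its two ends; each is, as drawn, a 1,3-dipolar cycloaddition of a sulfine (a thiocarbonyl oxide) to an alkyne; all of them pair a thiocarbonyl S-oxide with a disubstituted alkyne, and vary in the group trans to the oxygen on the thiocarbonyl S-oxide's hydrogen-bearing carbon and in the group on the triple bond across from the methyl group; the same holds of this reaction, which is not one of them. At ωB97M-V/def2-TZVP//B3LYP-D3(BJ)/def2-SVP in the gas phase, all energies are electronic; a barrier counts from the separated molecules. The card's median barrier, 21.2 kcal/mol, serves as the estimate for this reaction; eight of ten of the card's barriers lie between 17.9 kcal/mol and 24.1 kcal/mol. The card's test on itself: each member is left out in turn and given the median of the others; the mean absolute error is 2.0 kcal/mol, and 49% of the estimates lie within two kcal/mol. Calculated, this reaction's barrier is 18.1 kcal/mol. This barrier lies inside the span in which eight of ten of the card's barriers lie. The estimate is 3.1 kcal/mol too high; this miss is larger than the card's mean error, 2.0 kcal/mol. At the saddle point, for C4-C5 the card's middle eight tenths run from 2.16 Å to 2.31 Å; the median of all, 2.28 Å, is the estimate; the calculated length, 2.15 Å, lies 0.13 Å from it; for O6-C8 the card's middle eight tenths run from 2.09 Å to 2.28 Å; the median of all, 2.20 Å, is the estimate; the calculated length, 2.19 Å, lies 0.01 Å from it. Of the two forming bonds the estimate makes C4-C5 the longer; in the calculation it is O6-C8: the wrong way round. As judged by how far its bonds have changed, the saddle point is early.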